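`CCC(C)(C)[C:4]#[CH:9].C[B:6](C)[Cl:8]`

C4 of the alkyne carries a quaternary carbon with two methyl groups and an ethyl group, and C9, the other end of the triple bond, carries a hydrogen. In the second molecule, B6 carries two methyl groups and the chlorine atom Cl8. The step as drawn is `CCC(C)(C)[C:4]#[CH:9].C[B:6](C)[Cl:8]>>CCC(C)(C)/[C:4](=[CH:9]/[B:6](C)C)[Cl:8]`. As drawn, from left to right, this step is a haloboration of an alkyne, boron and the halogen adding to one side over four centres. In the product, C9 holds the boron with its two methyl groups, and C4 holds the chlorine next to the quaternary carbon. Two bonds form, C9-B6 and C4-Cl8, and one breaks, B6-Cl8. C9-C4 is drawn as a triple bond in the alkyne and as a double bond in the product.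

The saddle point and the minima on both sides were optimised at B3LYP-D3(BJ)/def2-SVP, and every other level here is a single point on those geometries. How high is the barrier at each level? How much energy separates the two sides of the step? What does the dispersion term contribute, and how far do the numbers differ from level to level?

For the energies, unless something else is named, barriers are counted from the separated molecules and given in electronic energy, in the gas phase, at B3LYP-D3(BJ)/def2-SVP. The level of the geometry gives an 8.1 kcal/mol barrier at B3LYP-D3(BJ)/def2-SVP in the gas phase, in electronic energy, above the separated molecules. The next name in the series, with the dispersion term removed from the energy, gives a 16.9 kcal/mol barrier at B3LYP/def2-SVP//B3LYP-D3(BJ)/def2-SVP in the gas phase, in electronic energy, above the separated molecules. The remaining level, which has another name and another basis set, gives a 14.2 kcal/mol barrier at ωB97X-D/def2-TZVP//B3LYP-D3(BJ)/def2-SVP in the gas phase, in electronic energy, above the separated molecules.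

Now the two sides of the step. The level of the geometry assigns a reaction energy of -16.0 kcal/mol at B3LYP-D3(BJ)/def2-SVP in the gas phase, in electronic energy, between the separate, relaxed molecules of the two sides. The next entry in the series is a reaction energy of -8.0 kcal/mol at B3LYP/def2-SVP//B3LYP-D3(BJ)/def2-SVP in the gas phase, in electronic energy, between the separate, relaxed molecules of the two sides. The series closes with a reaction energy of -12.0 kcal/mol at ωB97X-D/def2-TZVP//B3LYP-D3(BJ)/def2-SVP in the gas phase, in electronic energy, between the separate, relaxed molecules of the two sides.

What remains is the size of each shift in the barrier, taken in the same order of levels. For the dispersion term, at B3LYP-D3(BJ)/def2-SVP, in electronic energy, the D3(BJ) dispersion term lowers the barrier, counted from the separated molecules, by 8.8 kcal/mol. For the remaining level, in electronic energy in the gas phase, the change from B3LYP-D3(BJ)/def2-SVP to ωB97X-D/def2-TZVP//B3LYP-D3(BJ)/def2-SVP raises the barrier, counted from the separated molecules, by 6.1 kcal/mol.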